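`COc1cccc([C:2]#[N+:3][CH-:4]/[C:6](C)=[N:7]/C)c1`

Start with what sits where. C2 carries a benzene ring with a methoxy group on it and is drawn triply bonded to N3, which bears the formal plus charge. Beside N3 stands C4, with one hydrogen and the formal minus charge. C4 is joined to C6, which bears a methyl group and is drawn double to N7, and N7 has a methyl group of its own. The step as drawn is `COc1cccc([C:2]#[N+:3][CH-:4]/[C:6](C)=[N:7]/C)c1>>COc1cccc(-[c:2]2[n:7](C)[c:6](C)[cH:4][n:3]2)c1`.

The step drawn here, read from left to right, is a ring closure of a C-imidoyl nitrile ylide to an imidazole.

C2-N7 is the new bond. C2-N3 drops from a triple to a double bond, C6-N7 drops to a single bond, and C4-C6 rises to a double bond. The product as drawn holds a five-membered ring.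

How high is the barrier to this step? From which point is it counted? How far does it move when the method changes, and how far when the surroundings change? Where does the step end up in energy?

For the energies, what follows is electronic energy at ωB97M-V/def2-TZVP on geometries from B3LYP-D3(BJ)/def2-SVP in the gas phase wherever nothing else is named, with each barrier counted from the reactant at its lowest located minimum. On that footing the calculation finds a barrier of 1.8 kcal/mol in electronic energy above the reactant at its lowest located minimum at ωB97M-V/def2-TZVP//B3LYP-D3(BJ)/def2-SVP in the gas phase. The count can also start at the end of the path itself, and there the step shows a barrier of 1.8 kcal/mol in electronic energy above the minimum at the reactant end of the path at ωB97M-V/def2-TZVP//B3LYP-D3(BJ)/def2-SVP in the gas phase.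

Now the method. Keep the geometries and change only the way the energy is worked out. With the saddle point and the minima on both sides kept as optimised at B3LYP-D3(BJ)/def2-SVP, the barrier in electronic energy above the reactant at its lowest located minimum in the gas phase comes to 1.3 kcal/mol at B3LYP-D3(BJ)/def2-SVP, 1.7 kcal/mol at B3LYP-D3(BJ)/6-31G(d), 1.4 kcal/mol at M06-2X/6-311+G(d,p), 2.0 kcal/mol at ωB97X-D/def2-TZVP and 1.8 kcal/mol at ωB97M-V/def2-TZVP.

Each of the other methods can then be set against the one that made the geometries. For the first of them, going from B3LYP-D3(BJ)/def2-SVP to B3LYP-D3(BJ)/6-31G(d)//B3LYP-D3(BJ)/def2-SVP, in electronic energy in the gas phase, moves the barrier, counted from the reactant at its lowest located minimum, by 0.4 kcal/mol, which counts as about the same. Next, going from B3LYP-D3(BJ)/def2-SVP to M06-2X/6-311+G(d,p)//B3LYP-D3(BJ)/def2-SVP, in electronic energy in the gas phase, moves the barrier, counted from the reactant at its lowest located minimum, by 0.1 kcal/mol, which counts as about the same. Last of the three, going from B3LYP-D3(BJ)/def2-SVP to ωB97X-D/def2-TZVP//B3LYP-D3(BJ)/def2-SVP, in electronic energy in the gas phase, moves the barrier, counted from the reactant at its lowest located minimum, by 0.7 kcal/mol, which counts as about the same.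

The surroundings come at the end, with two continuum models for each of two solvents. Going from the gas phase to a conductor-like polarizable continuum model of acetonitrile at B3LYP-D3(BJ)/def2-SVP, in electronic energy, moves the barrier, counted from the reactant at its lowest located minimum, by 0.6 kcal/mol, which counts as about the same, and going from the gas phase to the SMD (solvation model based on density) continuum model of acetonitrile at B3LYP-D3(BJ)/def2-SVP, in electronic energy, moves the barrier, counted from the reactant at its lowest located minimum, by 0.8 kcal/mol, which counts as about the same. Turning to the other solvent, going from the gas phase to a conductor-like polarizable continuum model of toluene at B3LYP-D3(BJ)/def2-SVP, in electronic energy, moves the barrier, counted from the reactant at its lowest located minimum, by 0.3 kcal/mol, which counts as about the same, and going from the gas phase to the SMD (solvation model based on density) continuum model of toluene at B3LYP-D3(BJ)/def2-SVP, in electronic energy, moves the barrier, counted from the reactant at its lowest located minimum, by 0.6 kcal/mol, which counts as about the same.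

That leaves where the step leads. The step shows a reaction energy of -59.2 kcal/mol in electronic energy between the minima at the two ends of the path at B3LYP-D3(BJ)/def2-SVP in the gas phase. The same step has a reaction energy of -66.1 kcal/mol in electronic energy between the minima at the two ends of the path at ωB97M-V/def2-TZVP//B3LYP-D3(BJ)/def2-SVP in the gas phase.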